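`N[c:9]1[n:7][nH][c:3](N)[c:5]1N`

Student: How high is the barrier for closing C3-N7 across this ring, and how did a forecast made from the structures alone compare with the calculation?

Tutor: Begin with what the forecaster could see. It had the reactant `N[c:9]1[n:7][nH][c:3](N)[c:5]1N`, the product `NC1=C(N)[C@@]2(N)NN12`, the list of bonds that change, and the method to be used. It had no energy, no length and no bond order from the calculation.

Anyone can read the following from the drawings. The reactant is a five-membered ring with two neighbouring nitrogen atoms and three amino groups, one on each ring carbon. In the product a new bond, C3-N7, forms across that ring. The bicycle that results has a three-membered ring made of C3, N7 and the nitrogen that carries hydrogen, joined to a four-membered ring made of C3, C5, C9 and N7. No bond breaks. C3 ends with four single bonds, and one double bond remains, between C9 and C5.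

Now the reasoning. The forecaster reasoned that the cyclic delocalisation of the flat ring would be given up entirely. It also expected the building of two small rings to be costly. The forecaster thought that the three amino groups could push electron density toward N7, but it judged that this help would not make up for the costs. The forecaster concluded that the product should lie high above the reactant and that the barrier should be very large. From that energy picture the forecaster inferred that the transition state would look like the product, with C3-N7 expected to be closer to its final length than to the starting separation.

Then the calculation. On the course of the reaction, the path has a single stage. The saddle point has a single imaginary frequency of 501i cm-1. Its geometry shows C3-N7 measuring 1.82 Å at the transition state, and the finished bicycle shows C3-N7 measuring 1.49 Å at the product end of the path.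

To describe the electrons a convention is needed: the charges are IAO charges and the bond orders are of Wiberg's kind, in the IAO basis, at B3LYP-D3(BJ)/def2-SVP. The calculation gives a bond order of 0.47 for C3-N7 at the transition state, and C3-N7 stands at 47% of its change in bond order. Around the ring it gives a bond order of 0.94 for C3-C5, a bond order of 1.47 for C9-C5 and a bond order of 1.10 for C9-N7. For the charges, the calculation gives 0.15 e on C3 at the reactant end of the path and -0.33 e on N7. At the saddle point it gives 0.33 e on C3 at the transition state and -0.43 e on N7.

The energies need a convention too: what follows is electronic energy at ωB97M-V/def2-TZVP on geometries from B3LYP-D3(BJ)/def2-SVP in the gas phase wherever nothing else is named, with each barrier counted from the minimum at the reactant end of the path. The calculation gives a reaction energy of 70.1 kcal/mol in electronic energy between the minima at the two ends of the path at ωB97M-V/def2-TZVP//B3LYP-D3(BJ)/def2-SVP in the gas phase. For the climb, the same saddle point gives a barrier in electronic energy above the minimum at the reactant end of the path in the gas phase of 83.7 kcal/mol at B3LYP-D3(BJ)/def2-SVP, 81.4 kcal/mol at M06-2X/def2-TZVP and 79.7 kcal/mol at ωB97M-V/def2-TZVP.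

Now the verdicts, item by item. On the length of the new bond: the blind forecast of 1.75 Å for C3-N7 at the transition state came out 0.07 Å too short, which counts as a hit. On where the saddle point lies along the path: the blind forecast that the transition state would be late does not hold: the transition state is central. On the height: the blind forecast of 70.0 kcal/mol for the barrier in electronic energy above the minimum at the reactant end of the path at ωB97M-V/def2-TZVP//B3LYP-D3(BJ)/def2-SVP in the gas phase came out 9.7 kcal/mol too low.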